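`[H]/[O+:9]=[C-:3]/[CH2:4]/[C:5](O)=N/C`

Three atoms carry this step: C3, C4 and C5, which form a ring of three atoms at the saddle point. What has to be known about them? Start from the reactant `[H]/[O+:9]=[C-:3]/[CH2:4]/[C:5](O)=N/C`. There C4 is a methylene group that stands between C3 and C5. C3 bears the formal negative charge and is drawn with a double bond to O9, which bears the formal positive charge and a hydrogen. C5 carries a hydroxyl group and a double bond to the nitrogen with its methyl group. In the product `C/N=[C:5](\O)[C:3]([OH:9])=[CH2:4]` the carbon C5, with these groups still attached, is bonded to C3. So C5-C3 forms and C5-C4 breaks: the group on C5 moves from one carbon to its neighbour. C3-O9 drops to a single bond, and C3-C4 rises to a double bond. Both formal charges are gone in the product, and C4 is now a terminal methylene end.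

How high is the saddle point of such a shift, and how much does the answer depend on the level at which it is asked? An energy means nothing until its convention is fixed: barriers are counted from the minimum at the reactant end of the path; unless something else is named they are given in electronic energy, in the gas phase, at B3LYP-D3(BJ)/def2-SVP. The geometries come from that level, and the calculation gives a barrier of 25.5 kcal/mol in electronic energy above the minimum at the reactant end of the path at B3LYP-D3(BJ)/def2-SVP in the gas phase.

What do the other levels give? Next to it stands a barrier of 25.4 kcal/mol in electronic energy above the minimum at the reactant end of the path at B3LYP/def2-SVP//B3LYP-D3(BJ)/def2-SVP in the gas phase. A different level, again as a single point, yields a barrier of 25.0 kcal/mol in electronic energy above the minimum at the reactant end of the path at M06-2X/def2-TZVP//B3LYP-D3(BJ)/def2-SVP in the gas phase. The last level asked yields a barrier of 26.7 kcal/mol in electronic energy above the minimum at the reactant end of the path at ωB97M-V/def2-TZVP//B3LYP-D3(BJ)/def2-SVP in the gas phase.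

And where does the path end? The calculation gives a -48.9 kcal/mol reaction energy in electronic energy between the minima at the two ends of the path at B3LYP-D3(BJ)/def2-SVP in the gas phase, and beside it a -48.7 kcal/mol reaction energy in electronic energy between the minima at the two ends of the path at B3LYP/def2-SVP//B3LYP-D3(BJ)/def2-SVP in the gas phase. The two remaining levels yield a -47.7 kcal/mol reaction energy in electronic energy between the minima at the two ends of the path at M06-2X/def2-TZVP//B3LYP-D3(BJ)/def2-SVP in the gas phase and a -45.0 kcal/mol reaction energy in electronic energy between the minima at the two ends of the path at ωB97M-V/def2-TZVP//B3LYP-D3(BJ)/def2-SVP in the gas phase.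

What remains to be asked is the size of each move of the barrier against the level of the geometries. In electronic energy in the gas phase, the change from B3LYP-D3(BJ)/def2-SVP to B3LYP/def2-SVP//B3LYP-D3(BJ)/def2-SVP moves the barrier, counted from the minimum at the reactant end of the path, by 0.1 kcal/mol, which counts as about the same. In electronic energy in the gas phase, the change from B3LYP-D3(BJ)/def2-SVP to M06-2X/def2-TZVP//B3LYP-D3(BJ)/def2-SVP moves the barrier, counted from the minimum at the reactant end of the path, by 0.5 kcal/mol, which counts as about the same. In electronic energy in the gas phase, the change from B3LYP-D3(BJ)/def2-SVP to ωB97M-V/def2-TZVP//B3LYP-D3(BJ)/def2-SVP raises the barrier, counted from the minimum at the reactant end of the path, by 1.2 kcal/mol.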